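In `c1ccc([C:5]#[N+:2][CH2-:3])cc1.FC(F)(F)[C:8]#[CH:9]>>FC(F)(F)[C:8]1=[CH:9][C:5](c2ccccc2)=[N:2][CH2:3]1` the bonds that have to be made are C5-C9 and C3-C8, and no bond has to be broken outright. One partner is drawn as a chain of three atoms, C5, N2 and C3. C5 bears a phenyl ring and the triple bond to nitrogen, N2 carries a formal positive charge, and C3 is a methylene end with a formal negative charge. The other partner is an alkyne of two carbons, C8 and C9, where C8 bears the trifluoromethyl group and C9 bears a hydrogen.

The two ends of the chain are the atoms that reach the alkyne. C3 is joined to C8, the carbon with the trifluoromethyl group, and C5 is joined to C9, the carbon with the hydrogen. The labels thus fix which way round the partners meet. The product is a five-membered ring of C3, N2, C5, C9 and C8, and nothing leaves: every atom of the two reactants is found in it. C9-C8 drops to a double bond. The carbon-nitrogen triple bond of the chain appears as a carbon-nitrogen double bond in the ring, and the formal charges on N2 and C3 are gone. The phenyl ring stays on C5, the trifluoromethyl group stays on C8, and C3 keeps its two hydrogens as the methylene group of the ring. How high is the barrier on the way to this ring?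

Energies are electronic, at B3LYP-D3(BJ)/def2-SVP; the barrier is counted from the complex of the two partners; each number in a solvent rests on single points at the gas-phase geometries and is set against the gas phase; 0.5 kcal/mol or less counts as about the same. The calculation gives a barrier of 4.2 kcal/mol in the gas phase for this step. In the conductor-like model acetonitrile lowers the barrier by 0.9 kcal/mol and toluene lowers it by 0.5 kcal/mol: the second counts as about the same as in the gas phase. The step is the same throughout: C3 goes to C8 and C5 goes to C9. In SMD acetonitrile lowers the barrier by 0.6 kcal/mol and toluene lowers it by 0.1 kcal/mol: the second counts as about the same as in the gas phase. Which of the two continuum models is used, the conductor-like one or SMD, moves the barrier by no more than 0.5 kcal/mol for either solvent. By charge is meant the IAO charge. The labelled atoms are N2 with its neighbours C3, the methylene end, and C5, the carbon bearing the phenyl ring, and the alkyne carbons C8, bearing the trifluoromethyl group, and C9, bearing the hydrogen; at them C5-C9 and C3-C8 form and C9-C8 drops to a double bond. Signs aside, the labelled atoms bear about as much charge at the transition state as at the reactant end of the path. Take 100 steps computed alike whose labelled atoms bear about as much charge, signs aside, at the transition state: acetonitrile in the conductor-like model lowers the barrier in 51 of them, leaves it about the same in 33 and raises it in 16; this step is among the 51 with the lower barrier; in SMD acetonitrile lowers this step's barrier.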